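`o1[cH:1][cH:6][cH:3][cH:2]1.O=C/[CH:8]=[CH:4]/c1ccco1`

Notes to self on what "the barrier" means for this cycloaddition. The bonds change inside a ring of six reacting atoms: C1, C6, C3 and C2 from the furan `c1ccoc1`, C8 and C4 from the enal `O=C/C=C/c1ccco1`. The whole step with its labels is `o1[cH:1][cH:6][cH:3][cH:2]1.O=C/[CH:8]=[CH:4]/c1ccco1>>O=C[C@@H:8]1[C@@H:1]2O[C@@H:2]([CH:3]=[CH:6]2)[C@H:4]1c1ccco1`. Reading the drawing: C1-C8 forms and C2-C4 forms. C6-C3 rises to a double bond. C1-C6 drops to a single bond, C3-C2 drops to a single bond, and C8-C4 drops to a single bond. The product is the oxygen-bridged bicycle `O=C[C@H:8]1[C@H:4](c2ccco2)[C@@H:2]2[CH:3]=[CH:6][C@H:1]1O2`, which keeps the aldehyde on C8 and the second furyl ring on C4. The saddle point is the exo one, with the enal s-cis.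

Questions I want answered for later. How high is the barrier? From where is it counted? What does each level say on the same geometries? Does a solvent model move it?

Convention before any number: energies are given in electronic energy at ωB97M-V/def2-TZVP//B3LYP-D3(BJ)/def2-SVP in the gas phase, unless something else is named, and a barrier is counted from the separated molecules. With that zero, the saddle point stands for a 21.5 kcal/mol barrier in electronic energy above the separated molecules at ωB97M-V/def2-TZVP//B3LYP-D3(BJ)/def2-SVP in the gas phase.

Starting point of the count. What comes out when the count starts from another point? For the same saddle point the calculation finds a 24.3 kcal/mol barrier in electronic energy above the complex of the two partners at ωB97M-V/def2-TZVP//B3LYP-D3(BJ)/def2-SVP in the gas phase. Same saddle point, two correct numbers; always write down which zero is meant. At the level of the geometry itself, counted from the complex of the two partners the barrier in electronic energy at B3LYP-D3(BJ)/def2-SVP in the gas phase is 4.8 kcal/mol higher than counted from the separated molecules. Keep basis-set superposition in mind: with a double-zeta basis, partners that sit close use each other's basis functions, so the complex and the saddle point both come out a few kcal/mol too low relative to the separated molecules.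

Level of theory. Geometries stay fixed and only the single-point energy is swapped. Side by side, the barrier in electronic energy above the separated molecules in the gas phase, always with the saddle point and the minima on both sides as optimised at B3LYP-D3(BJ)/def2-SVP, comes to 20.7 kcal/mol at B3LYP-D3(BJ)/def2-SVP, 24.9 kcal/mol at B3LYP-D3(BJ)/def2-TZVP, 18.9 kcal/mol at M06-2X/6-31G(d), 22.3 kcal/mol at ωB97X-D/6-311+G(d,p) and 21.5 kcal/mol at ωB97M-V/def2-TZVP. Now the shifts against the geometry's own level, one by one. For the basis change, in electronic energy in the gas phase, the change from B3LYP-D3(BJ)/def2-SVP to B3LYP-D3(BJ)/def2-TZVP//B3LYP-D3(BJ)/def2-SVP raises the barrier, counted from the separated molecules, by 4.1 kcal/mol. Next functional: in electronic energy in the gas phase, the change from B3LYP-D3(BJ)/def2-SVP to M06-2X/6-31G(d)//B3LYP-D3(BJ)/def2-SVP lowers the barrier, counted from the separated molecules, by 1.9 kcal/mol. And the third, in electronic energy in the gas phase, the change from B3LYP-D3(BJ)/def2-SVP to ωB97X-D/6-311+G(d,p)//B3LYP-D3(BJ)/def2-SVP raises the barrier, counted from the separated molecules, by 1.6 kcal/mol. I keep all of them in the notebook and quote the level with each value.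

Medium, last. Four continuum treatments were tried on the same structures. For acetonitrile, going from the gas phase to a conductor-like polarizable continuum model of acetonitrile at B3LYP-D3(BJ)/def2-SVP, in electronic energy, moves the barrier, counted from the separated molecules, by 0.2 kcal/mol, which counts as about the same. With the other acetonitrile model, going from the gas phase to the SMD (solvation model based on density) continuum model of acetonitrile at B3LYP-D3(BJ)/def2-SVP, in electronic energy, moves the barrier, counted from the separated molecules, by 0.1 kcal/mol, which counts as about the same. For toluene, going from the gas phase to a conductor-like polarizable continuum model of toluene at B3LYP-D3(BJ)/def2-SVP, in electronic energy, moves the barrier, counted from the separated molecules, by 0.1 kcal/mol, which counts as about the same. Finally, going from the gas phase to the SMD (solvation model based on density) continuum model of toluene at B3LYP-D3(BJ)/def2-SVP, in electronic energy, moves the barrier, counted from the separated molecules, by 0.5 kcal/mol, which counts as about the same.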